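What sits on the reacting atoms of `C[C@:8]1(c2cccc(C#N)c2)[CH2:1][C:7](=O)[O:4]1`? The ring has four atoms. C8 carries a methyl group and an aryl ring with a cyano group at its meta position, and it is bonded to O4 and to C1. C1 is a methylene between C8 and C7. C7 is the carbonyl carbon with its exocyclic oxygen, and O4 closes the ring from C7 back to C8.

Two fragmentations start from this ring, and the thing to settle at the outset is which bonds each one cuts. The loss of carbon dioxide is `C[C@:8]1(c2cccc(C#N)c2)[CH2:1][C:7](=O)[O:4]1>>C[C:8](c1cccc(C#N)c1)=[CH2:1].O=[C:7]=[O:4]`. Here C1-C7 and C8-O4 break. C1-C8 rises to a double bond, and O4-C7 rises to a double bond. The loss of a ketene is `C[C@@:8]1(c2cccc(C#N)c2)[CH2:1][C:7](=O)[O:4]1>>C[C:8](c1cccc(C#N)c1)=[O:4].O=[C:7]=[CH2:1]`. Here C1-C8 and O4-C7 break. C1-C7 rises to a double bond, and C8-O4 rises to a double bond. Each path cuts the pair of opposite ring bonds that the other keeps. The reactants drawn for the two paths are mirror images, and either enantiomer can take either path.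

What can be judged from the drawings alone? The forecaster reasoned that the methyl and aryl groups on C8 would stabilise positive character there during the lengthening of C8-O4. It reasoned that the two oxygens of the departing fragment would spread the negative character. The forecaster expected that the alkene and carbon dioxide would be very stable products and would pull the barrier down. The forecaster judged that breaking C1-C8 would leave a carbanion-like methylene fragment, and mistakenly took it to have scant stabilisation, though a carbanion next to the C7 carbonyl is stabilised as an enolate. It argued, mistakenly, that O4-C7 cleavage would go against the polarization of that bond, though cleavage with the electrons going to O4 follows that polarization; it also argued that ketene would be a high-energy product. The forecaster expected that the loss of carbon dioxide would have the lower barrier, and that a definite gap would separate the two.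

What follows is electronic energy at ωB97M-V/def2-TZVP on geometries from B3LYP-D3(BJ)/def2-SVP in the gas phase wherever nothing else is named, with each barrier counted from the reactant at its lowest located minimum. On the order of the two barriers, the blind forecast that the loss of carbon dioxide path would have the lower barrier holds: the barrier in electronic energy above the reactant at its lowest located minimum at ωB97M-V/def2-TZVP//B3LYP-D3(BJ)/def2-SVP in the gas phase on the loss of a ketene path, 54.4 kcal/mol, is higher than that on the loss of carbon dioxide path, 38.9 kcal/mol. The blind forecast of 15.0 kcal/mol for the gap by which the loss of carbon dioxide path would lie below the other, both barriers taken in electronic energy above the reactant at its lowest located minimum at ωB97M-V/def2-TZVP//B3LYP-D3(BJ)/def2-SVP in the gas phase, came out 0.5 kcal/mol too small, which counts as a hit.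

The next thing to ask about is geometry: how far has each ring come apart? Bond orders are Wiberg bond orders in the IAO basis, at B3LYP-D3(BJ)/def2-SVP. One saddle point has lengths of 1.71 Å for C1-C7 and 2.26 Å for C8-O4 at the transition state of the loss of carbon dioxide path. A length is one thing; the share of a bond already gone is another. By bond order, C1-C7 has covered 32% of the way to its product bond order, and C8-O4 has covered 84% of the way to its product bond order. At the transition state of the loss of carbon dioxide path, C1-C7 is less advanced than C8-O4.

What of the other path? The optimised structure has lengths of 2.41 Å for C1-C8 and 1.62 Å for O4-C7 at the transition state of the loss of a ketene path. Again by bond order, C1-C8 has covered 70% of the way to its product bond order, and O4-C7 has covered 43% of the way to its product bond order. At the transition state of the loss of a ketene path, C1-C8 is further along than O4-C7. Where along its path does each saddle point stand? The transition state is central in both paths.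

With the geometries in view, the two paths can be set side by side. The loss of carbon dioxide path is favoured over the loss of a ketene path, of the paths computed. In the calculation, the barrier in electronic energy above the reactant at its lowest located minimum at ωB97M-V/def2-TZVP//B3LYP-D3(BJ)/def2-SVP in the gas phase of the loss of carbon dioxide path lies 15.5 kcal/mol below that of the loss of a ketene path. What do the energies at the geometry level give? The barrier in electronic energy above the reactant at its lowest located minimum at B3LYP-D3(BJ)/def2-SVP in the gas phase on the loss of carbon dioxide path, 32.4 kcal/mol, is lower than that on the loss of a ketene path, 47.8 kcal/mol. And how do the two reactions stand once the products are apart? The reaction energy in electronic energy between the separate, relaxed molecules of the two sides at ωB97M-V/def2-TZVP//B3LYP-D3(BJ)/def2-SVP in the gas phase on the loss of carbon dioxide path, -7.6 kcal/mol, is lower than that on the loss of a ketene path, 26.9 kcal/mol.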